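`C/[C:1](CC#N)=[S+:3]\[O-:5].C[C:6]#[C:7]Br>>C[C@@:1]1(CC#N)[S:3][O:5][C:7](Br)=[C:6]1C`

`C/[C:1](c1c(F)c(F)c(F)c(F)c1F)=[S+:3]\[O-:5].C[C:6]#[C:7]Br>>C[C@@:1]1(c2c(F)c(F)c(F)c(F)c2F)[S:3][O:5][C:7](Br)=[C:6]1C`

The two reactions shown share their class: either one, taken from left to right as drawn, is a 1,3-dipolar cycloaddition of a sulfine (a thiocarbonyl oxide) to an alkyne.

Common to the two reactions are the alkyne, whose C6-C7 triple bond carries a methyl group on C6 and a bromine atom on C7, and the sulfine core, in which C1 is double-bonded to S3, S3 bears a formal positive charge, and O5, bonded to S3, bears a formal negative one. In the cyanomethyl member and the pentafluorophenyl member alike, these two molecules stand on the left-hand side, and a single molecule stands on the right-hand side: a ring of five atoms, running C1, S3, O5, C7, C6 and back to C1. The right-hand side has two bonds that the left-hand side lacks, C1-C6 and O5-C7. No bond between the labelled atoms is gone outright: the C1-S3 double bond drops to a single bond, and the C6-C7 triple bond drops to a double bond within the ring. The formal charges on S3 and O5 are gone from the drawing. The one group that differs sits on C1 on both sides, and C1 is an atom at which a new bond forms. In the cyanomethyl member, a methylene carbon links C1 to the cyano group; in the pentafluorophenyl member, C1 is bonded directly to a six-membered carbon ring bearing five fluorine atoms.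

Structures are not part of the comparison: reactants and products are those of B3LYP-D3(BJ)/def2-SVP, and so are the harmonic frequencies; the level B3LYP-D3(BJ)/def2-SVP and the gas phase are common to the four reaction energies; which member has the lower, that is the more negative, reaction energy is said only for differences above 1.0 kcal/mol; one definition serves both members: right-hand side less left-hand side, taken between the separate, relaxed molecules of the two sides; free energy is meant at 298.15 K, with each molecule as an ideal gas at 1 atm; where two molecules become one, the free motion of two is traded for vibration in one, and the entropy so lost puts the reaction energy in free energy above the electronic one.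

In electronic energy the cyanomethyl member shows a reaction energy of -62.4 kcal/mol, the pentafluorophenyl member one of -58.0 kcal/mol, so that the cyanomethyl member lies 4.4 kcal/mol lower.

The cyanomethyl member's reaction energy in free energy amounts to -45.4 kcal/mol, the pentafluorophenyl member's to -40.6 kcal/mol; the cyanomethyl member's reaction energy is the lower of the two, by 4.8 kcal/mol.

On paper, the pentafluorophenyl member's reaction forwards and the cyanomethyl member's backwards add up to an exchange, whose energy is the pentafluorophenyl member's reaction energy less the cyanomethyl member's.

The cyanomethyl member's reaction energy shifts by +17.0 kcal/mol between electronic energy and free energy; the pentafluorophenyl member's shifts by +17.4 kcal/mol: the difference goes from +4.4 kcal/mol to +4.8 kcal/mol, a change of 0.4 kcal/mol.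

From 461 reactions of this class 566 pairs were formed and counted: signs aside, the median is 17.2 kcal/mol for a reaction energy's shift and 0.6 kcal/mol for a difference's change, and 1.0 kcal/mol bounds the change in eight pairs out of ten; a lower member can be named in electronic energy in 435 pairs: in free energy the same member is lower in 403, the other in none, and the call is too close in 32; this pair is part of that count.

For a pair of the class that was not counted, the difference in electronic energy is kept as the estimate in free energy, with 1.0 kcal/mol either way covering eight cases out of ten; the ranking is kept in 403 of 435 ranked pairs; for a single reaction energy the median shift is 17.2 kcal/mol, two times the difference's 0.6 kcal/mol or more; whether the harmonic treatment is right in itself, these counts do not say.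

This pair: a change of 0.4 kcal/mol in the difference, within the 1.0 kcal/mol that covers eight pairs in ten; the cyanomethyl member stays the lower member, in electronic energy and in free energy.

How often such an estimate holds was counted on some computed cases of the class; for further cases it may hold less often.

A basis as small as def2-SVP describes oxidised sulfur poorly. B3LYP-D3(BJ)/def2-SVP puts the electronic reaction energies too low: on the same geometries ωB97M-V/def2-TZVP gives -52.8 kcal/mol for the cyanomethyl member and -49.4 kcal/mol for the pentafluorophenyl member.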